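`[H]/[N:8]=[C:10](\C)[NH:12][CH2:9][CH3:4]>>[CH2:4]=[CH2:9].[H]/[N:12]=[C:10](/C)[NH2:8]` is the first reaction and `C[C:14](N)([CH:7]=O)[CH2:13][OH:5]>>C[C:14](N)=[CH2:13].O=[CH:7][OH:5]` is the second reaction.

Labelled atoms, amidine side. N8 is the imine nitrogen, double-bonded to C10 and carrying one hydrogen. C10 is the amidine carbon, and besides N8 it bears a methyl group and N12. N12 is the amine nitrogen, with a hydrogen of its own and the ethyl group. C9 is the methylene of that ethyl group, the carbon sitting directly on N12. C4 is the methyl end of the ethyl group. H4 is one of the three hydrogens on C4. That makes six named atoms in a short chain running from N8 through C10 and N12 to C9, C4 and H4.

Labelled atoms, hydroxy aldehyde side. C14 carries no hydrogen and has four different groups on it: a methyl group, an amino group, the formyl group and the hydroxymethyl arm. C7 is the formyl carbon, double-bonded to an oxygen that carries no label and bearing the aldehyde hydrogen. C13 is the methylene of the hydroxymethyl arm. O5 is the hydroxyl oxygen on C13, with its hydrogen. Four named atoms here, and C14 is the hub: C7 and C13 both hang on it, and O5 hangs on C13.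

Now across the arrow, amidine again. H4 moves from carbon to nitrogen: C4-H4 breaks and N8-H4 forms. C9-N12 breaks as well, and the ethyl group comes off the nitrogen altogether. C9-C4 rises to a double bond, and those two carbons leave as ethene. Inside the amidine unit the double bond changes place: N12-C10 rises to a double bond and C10-N8 drops to a single bond. What remains is acetamidine, with the roles of the two nitrogens swapped. N12 is now the imine nitrogen and keeps one hydrogen; N8 is now the amino nitrogen and has two, the former H4 and the one it began with. The tally is one bond formed and two broken, plus three bonds that change order. At the transition state the reacting atoms form a ring of six atoms: H4, C4, C9, N12, C10 and N8. H4 is the link that closes that ring between C4 and N8.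

On the hydroxy aldehyde side, C14-C7 breaks and the formyl group leaves C14. C13-O5 breaks, and the hydroxyl group leaves the methylene. C7-O5 forms, which puts that hydroxyl group onto the formyl carbon. C14-C13 rises to a double bond. One product is an alkene: C14 keeps its methyl and amino groups, and C13 is now a terminal methylene. The other product is formic acid, in which C7 has its original oxygen, its original hydrogen and now O5 with the hydrogen O5 brought along. The tally here is one bond formed and two broken, plus one bond that changes order. At the transition state the reacting atoms form a ring of four atoms: C7, C14, C13 and O5. The drawing has the hydroxyl hydrogen and the aldehyde hydrogen ending on the atoms they started on.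

Side by side, the two drawings share a shape of event. Each begins as a single neutral molecule and ends as two neutral ones. Each ends with an alkene whose double bond was a carbon-carbon single bond at the start. Each loses a bond from carbon to a heteroatom, nitrogen in the amidine and oxygen in the hydroxy aldehyde. Much else differs. The ring at the transition state has six atoms in one case and four in the other. The amidine also breaks a carbon-hydrogen bond, where the hydroxy aldehyde breaks a carbon-carbon bond. The new bond is nitrogen to hydrogen in one and carbon to oxygen in the other. One has a double bond shifting inside a nitrogen-carbon-nitrogen unit; in the other the formyl double bond is drawn the same on both sides.

With the amidine beside the hydroxy aldehyde, in the first reaction a hydrogen is among the atoms whose bonds form or break, in the second reaction none is; both start from one molecule and end as more than one; the two are paired because their electronic barriers lie within 5.0 kcal/mol, their heavy atoms within three, they share no molecule and are not of one class.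

Bonds to hydrogen can be counted straight off the drawings. The amidine has ten: three on the methyl group at C10, three on C4, two on C9, and one each on N8 and N12. The hydroxy aldehyde has nine: three on the methyl group at C14, two on the amino group, two on C13, one on C7 and one on O5.

The level is ωB97M-V/def2-TZVP on geometries from B3LYP-D3(BJ)/def2-SVP in the gas phase throughout; each barrier is counted from the minimum at the reactant end of the path. Temperature 298.15 K; zero-point and thermal terms from a frequency calculation at B3LYP-D3(BJ)/def2-SVP.

From electronic energy to free energy, the first reaction's barrier in kcal/mol reads 58.4 (electronic energy), 53.8 (zero-point energy added), 53.6 (enthalpy), 54.2 (free energy, harmonic, 1 atm), 54.2 (free energy, low modes after Grimme, 1 M).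

For the second reaction, in kcal/mol: 63.4 in electronic energy, 61.2 with zero-point energy, 61.1 as an enthalpy, 61.5 as a free energy (harmonic, 1 atm), 61.5 as a free energy (low modes after Grimme, 1 M).

From 1 atm to 1 M neither free-energy barrier moves: in each reaction one species becomes one saddle point. The low modes' treatment after Grimme moves the first reaction's barrier by 0.0 and the second's by 0.0 kcal/mol in the last step, apart from the standard state.

The second reaction's barrier is the higher in both: by 5.0 kcal/mol in electronic energy and by 7.3 kcal/mol in free energy (low modes after Grimme, 1 M), a gap wider by 2.3 kcal/mol. Zero-point energy changes the first reaction's barrier less the second's by -2.4, the step to enthalpy by -0.1, the step to free energy by +0.2 and the last step by 0.0 kcal/mol: -2.3 kcal/mol in all, from -5.0 kcal/mol in electronic energy to -7.3 kcal/mol in free energy (low modes after Grimme, 1 M); a plus raises the first reaction's barrier against the second's. The largest of the four parts is that of zero-point energy; in 81 of every 100 pairs of this kind (a hydrogen at the changing bonds in one reaction alone; both from one molecule to more than one) drawn as this one is, computed alike, in which one step leads at all, the same step leads. Zero-point energy shifts the first reaction's barrier by -4.6 and the second reaction's by -2.2 kcal/mol; 2.4 kcal/mol lies between the two steps, and the lower one is the first reaction's.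

C4-H4, the bond that breaks in the amidine, sits on the methyl end of the ethyl group, next to C9 and at the end of the chain that starts at N12. The first reaction has ten modes above 2,500 cm-1 in the reactant and nine at the saddle point; the second has nine and nine; in both the first count equals the number of bonds to hydrogen atoms; in the first reaction one bond to hydrogen breaks, C4-H4, and one such mode is missing at the saddle point; in the second reaction none breaks and none is missing.

For the amidine and the hydroxy aldehyde, with bonds to hydrogen on one side and everything else on the other, of the two zero-point steps the modes above 2,500 cm-1 give -4.2 in the first reaction and +0.6 kcal/mol in the second, 4.8 kcal/mol apart, the lower in the first reaction; all other modes together give -0.4 in the first and -2.8 kcal/mol in the second.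

Of the two drawings, the amidine's is the one that moves a hydrogen between heavy atoms, and in this pair, as in 82 of 100 of its kind, the lower zero-point step is that of the reaction with a hydrogen among the atoms whose bonds form or break; here every pair of the kind is counted, whichever step leads, and only the two zero-point steps are compared. Stretches of bonds to hydrogen make up the modes above 2,500 cm-1; the first reaction's saddle point has one such stretch fewer than the reactant, that of the bond to hydrogen that breaks, and that stretch's zero-point energy comes off the barrier; the modes above 2,500 cm-1 put 4.8 kcal/mol between the two zero-point steps, and all other modes together take back 2.4 kcal/mol of it.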